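`CC/[CH:9]=[N+:7](/C)[O-:1].C[C:2]#[C:5]c1ncco1`

Let's start with the ring of five atoms in which the bonds change: O1, N7, C9, C2 and C5. Here is the reaction as drawn, with those atoms labelled: `CC/[CH:9]=[N+:7](/C)[O-:1].C[C:2]#[C:5]c1ncco1>>CC[C@H:9]1[N:7](C)[O:1][C:5](c2ncco2)=[C:2]1C`. As drawn, from left to right, this step is a 1,3-dipolar cycloaddition of a nitrone to an alkyne.

Take the left side atom by atom. In the nitrone, C9 carries an ethyl group and a hydrogen and is double-bonded to N7. N7 carries a methyl group and a formal positive charge, and O1, bonded to N7, carries the formal negative charge. In the alkyne, C2 and C5 are joined by a triple bond; C2 carries a methyl group and C5 carries the oxazole ring.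

Now the right side. You see two new bonds: C9-C2 forms and O1-C5 forms, so a five-membered ring closes, with O1, N7, C9, C2 and C5 in it. C9-N7 drops to a single bond, and C2-C5 is drawn as a double bond there. C9 is now a stereocentre, and both formal charges are gone.

Three things are open: how high the pass is, where it lies, and how the two new bonds share out their change. Two conventions come in here. Unless something else is named, an energy here is an electronic energy at B3LYP-D3(BJ)/def2-SVP in the gas phase and a barrier is counted from the complex of the two partners. By bond order is meant the Wiberg bond order in the IAO basis.

So how high is the transition state? The calculation gives a barrier of 19.3 kcal/mol above the complex of the two partners, in electronic energy at B3LYP-D3(BJ)/def2-SVP in the gas phase. Right beside it stands a barrier of 21.7 kcal/mol above the complex of the two partners, in electronic energy at ωB97M-V/def2-TZVP//B3LYP-D3(BJ)/def2-SVP in the gas phase.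

Where on the path does the transition state lie? The transition state is reached at 38% of the stretch of the path in which the bonds change. And how far have C9-C2 and O1-C5 come there, by bond order? The two forming bonds have made 32% of their change in bond order at the transition state, on average: by that measure (under 40% early, over 60% late) it is early; where it lies on the way, in per cent of the stretch, is another measure. The path has a single stage.

Do C9-C2 and O1-C5 change together or one after the other? Along the path C9-C2 changes before O1-C5. Which of them has come further at the transition state? C9-C2 is further along than O1-C5 at the transition state. Where does each reach the middle of its change? C9-C2 reaches half of its change at 44% of the stretch of the path in which the bonds change, and O1-C5 reaches half of its change at 63% of that stretch.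

Now go on past the transition state and keep your eye on C9-C2 and O1-C5. At 50% of the stretch of the path in which the bonds change, the electronic energy at B3LYP-D3(BJ)/def2-SVP in the gas phase is 16.7 kcal/mol above the complex of the two partners, with C9-C2 at 1.91 Å (bond order 0.60), O1-C5 at 2.15 Å (0.37). Go on along the path with the same two bonds in view, C9-C2 and O1-C5. At 100% of that stretch the energy is -21.4 kcal/mol, with C9-C2 at 1.54 Å (bond order 0.95), O1-C5 at 1.44 Å (0.96). At 100% of that stretch the path is not yet at its end: the energy there lies 17.6 kcal/mol above the minimum at the product end of the path. The step as a whole has a reaction energy of -39.0 kcal/mol between the minima at the two ends of the path, in electronic energy at B3LYP-D3(BJ)/def2-SVP in the gas phase.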